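Two bonds have to form and one has to break when `C[Si](C)(C)OC[C:6]#[CH:5]` meets `C[S:2][OH:8]`. O8-H8 breaks, H8 goes to one carbon of the triple bond, and S2 goes to the other. Which carbon takes which atom is the whole of the fork.

The two carbons can be told apart at once. C6 is the substituted one: it bears the methylene group, whose oxygen carries the trimethylsilyl group. C5 is the terminal one and bears a single hydrogen. The sulfur keeps its methyl group and its oxygen on either route, S2-O8 goes from a single to a double bond, and the triple bond ends as a double bond.

One path forms C5-H8 and C6-S2, as drawn in `C[Si](C)(C)OC[C:6]#[CH:5].C[S:2][OH:8]>>C[Si](C)(C)OC[C:6](=[CH2:5])[S@@:2](C)=[O:8]`. Its product, `[CH2:5]=[C:6](CO[Si](C)(C)C)[S@@:2](C)=[O:8]`, has two hydrogens on C5 and has both S2 and the methylene group on C6. The other path forms C6-H8 and C5-S2, as drawn in `C[Si](C)(C)OC[C:6]#[CH:5].C[S:2][OH:8]>>C[Si](C)(C)OC/[CH:6]=[CH:5]/[S@@:2](C)=[O:8]`. Its product, `C[S@@:2](=[O:8])/[CH:5]=[CH:6]/CO[Si](C)(C)C`, has S2 on the terminal carbon, and the sulfur and the methylene group stand on opposite sides of the double bond. Each path is one reaction step with one transition state, reached from the same pair of molecules.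

How high is each barrier, and what sets the two transition states apart? Unless something else is named, an energy here is an electronic energy at ωB97M-V/def2-TZVP on geometries from B3LYP-D3(BJ)/def2-SVP in the gas phase, and a barrier is counted from the separated molecules. For this pair, going from the sulfur at less substituted carbon path to the sulfur at more substituted carbon path lowers the barrier in electronic energy above the separated molecules at ωB97M-V/def2-TZVP//B3LYP-D3(BJ)/def2-SVP in the gas phase by 1.5 kcal/mol, from 13.1 kcal/mol to 11.6 kcal/mol. The verdict on the pair is plain: the sulfur at more substituted carbon path is favoured over the sulfur at less substituted carbon path, of the paths computed.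

What happens to the hydrogen on its way across? Charges are IAO charges and bond orders are Wiberg bond orders in the IAO basis, at B3LYP-D3(BJ)/def2-SVP. The path that bonds S2 to C6 comes first: at the transition state of the sulfur at more substituted carbon path, O8-H8 and C5-H8 are about equally far along. The path that bonds S2 to C5 is best read through its sulfur: at the transition state of the sulfur at less substituted carbon path, C5-S2 is further along than O8-H8.

How evenly do the bonds of each path change? Here the synchronicity at the transition state of the sulfur at less substituted carbon path, 0.88, is smaller than that at the transition state of the sulfur at more substituted carbon path, 0.95. As for the overall progress of the two, the two paths are about the same in the mean share of their change in bond order that the three forming and breaking bonds have made, the charge on O8 and the charge on H8, all at the transition state.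

Where does the charge sit on the two carbons? The path with S2 on C6 shows a charge of -0.36 e on C5 at the transition state of the sulfur at more substituted carbon path and a charge of -0.04 e on C6. The path with S2 on C5 shows a charge of -0.23 e on C5 at the transition state of the sulfur at less substituted carbon path and a charge of -0.18 e on C6.

And the sulfur itself? In the calculation, the charge on S2 at the transition state of the sulfur at less substituted carbon path, 0.65 e, is more positive than that at the transition state of the sulfur at more substituted carbon path, 0.62 e.

What separates the two products? Their energies come out like this: the reaction energy in electronic energy between the separate, relaxed molecules of the two sides at ωB97M-V/def2-TZVP//B3LYP-D3(BJ)/def2-SVP in the gas phase on the sulfur at less substituted carbon path, -31.8 kcal/mol, and that on the sulfur at more substituted carbon path, -32.4 kcal/mol, are about the same.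

One question remains: what do the barriers come to on the level that supplied the geometries? There, the barrier in electronic energy above the separated molecules at B3LYP-D3(BJ)/def2-SVP in the gas phase on the sulfur at less substituted carbon path, 6.3 kcal/mol, and that on the sulfur at more substituted carbon path, 5.7 kcal/mol, are about the same.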